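Student: Here is the reaction, `[CH2:9]=[N+:7]=[N-:3].COc1ccc(S(=O)(=O)[C:1]#[N:8])cc1>>COc1ccc(S(=O)(=O)[C:1]2=[N:8][N:3]=[N:7][CH2:9]2)cc1`. How far along its path does the saddle point lie, and does this step go with the others of its class?

Tutor: Two bonds have to be made, C9-C1 and N3-N8. Three links that already exist stay in place while they change: C9-N7, C1-N8 and N7-N3. All the atoms of the two reactants end up in the one product. The step drawn here, read from left to right, is a 1,3-dipolar cycloaddition of a diazo compound to a nitrile.

Take the two molecules on the left in turn. The first, `[CH2:9]=[N+:7]=[N-:3]`, is diazomethane. Its chain of three heavy atoms runs C9, N7, N3. C9 is a methylene end that carries two hydrogens and nothing else, N7 in the middle bears the formal plus charge, and N3 at the other end bears the formal minus charge.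

The second, `COc1ccc(S(=O)(=O)[C:1]#[N:8])cc1`, is a sulfonyl cyanide. Its cyano group, C1 triple-bonded to N8, hangs directly on a sulfur atom. That sulfur carries two doubly bonded oxygens and a benzene ring, and a methoxy group stands on the ring para to the sulfur. Besides N8, the only neighbour of C1 is this sulfur, and N8 is a bare terminal nitrogen with nothing on it.

Now follow the atoms into the product, `COc1ccc(S(=O)(=O)[C:1]2=[N:8][N:3]=[N:7][CH2:9]2)cc1`. The methylene carbon C9 joins the cyano carbon C1, and the terminal nitrogen N3 joins the terminal nitrogen N8, so a ring closes. That ring has five atoms, and it is made of two carbons and three nitrogens. C9-N7 drops to a single bond. C1-N8 goes from a triple bond to a double bond. N7-N3 is drawn as a double bond on both sides of the arrow.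

The groups stay where they were. The sulfonyl group remains on C1, with its benzene ring and methoxy group untouched, and C9 keeps its two hydrogens. In the product, C1 is bonded to sulfur, to N8 and to C9, while C9 is a ring methylene bonded to C1 and N7. At the saddle point the reacting atoms form a ring of five atoms: C1, N8, N3, N7 and C9.

A bond's progress is the share made of its change in Wiberg bond order from end to end of the path; the energies, electronic, in the gas phase, at B3LYP-D3(BJ)/def2-SVP, count from the complex of the two partners. 7.9 kcal/mol is the barrier, -15.1 kcal/mol the reaction energy. The saddle point has C9-C1 at 1.98 Å (bond order 0.43) and N3-N8 at 2.58 Å (bond order 0.18). 29%: so far, on the mean, the two forming bonds have come at the saddle point; over 53 steps of the class, computed alike, the median is 33%, and the middle eight tenths run from 28% to 37%: this step lies at the lower edge of that span, within a point of its end. These steps split at their median reaction energy, -10.0 kcal/mol: the more downhill half has its saddle points at a median of 31%, the other half at 36%: in this class the bonds have come less far at the saddle points of the more downhill steps; this step is of the more downhill half. Its class beside two others computed alike, in the order of their median reaction energies; each gives that median and the median of how far the bonds have come at the saddle points: 177 steps of the kind an epoxidation of an alkene by a peracid (the Prilezhaev reaction): -53.6 kcal/mol, 27%; 45 steps of the kind a gas-phase addition of the O-H bond of a single water or alcohol molecule across a carbonyl oxide: -31.3 kcal/mol, 27%; this step's own class, 53 steps: -10.0 kcal/mol, 33%. In 55 of every 100 steps of this step's class the bond that stands in C9-C1's place is further along at the saddle point than the one in N3-N8's, in 0 the other way round; in 45 the two are level or no call can be made; in this step C9-C1 is the further along. A next step of this step's class has 5 points to allow for around the class's median: eight of ten or more of its steps keep within that; less far the more downhill that next step is.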